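`C[C:1]1=[CH:9][CH:6]=[CH:7]C1.C[CH:3]=[O:2]`

Six atoms make up the ring in which the bonds change at the saddle point: C1, C9, C6 and C7 of the diene `CC1=CC=CC1`, and C3 and O2 of the aldehyde `CC=O`. With labels the step reads `C[C:1]1=[CH:9][CH:6]=[CH:7]C1.C[CH:3]=[O:2]>>C[C@@:1]12C[C@@H:7]([CH:6]=[CH:9]1)[O:2][C@@H:3]2C`.

What happens around that ring? C1-C3 forms and C7-O2 forms. C1-C9 drops to a single bond, and C6-C7 drops to a single bond. C9-C6 rises to a double bond. C3-O2 drops to a single bond. C1 carries a methyl group, and so does C3. The product `C[C@H:3]1[O:2][C@@H:7]2[CH:6]=[CH:9][C@@:1]1(C)C2` is bicyclic, with O2 and C3 as a bridge between C7 and C1. The transition state located for this approach is the exo one.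

Where do the structures come from? The saddle point and the minima on both sides were optimised at B3LYP-D3(BJ)/def2-SVP in the gas phase. Every other level named below is a single point on those structures.

How are the energies counted? By convention, what follows is electronic energy at B3LYP-D3(BJ)/def2-SVP in the gas phase wherever nothing else is named, with each barrier counted from the separated molecules.

Two questions are open. By how much does the barrier of this one saddle point differ when the energy is taken at another level? And which value stands at each level?

The same method with the other basis set comes next. Here, in electronic energy in the gas phase, the change from B3LYP-D3(BJ)/def2-SVP to B3LYP-D3(BJ)/def2-TZVP//B3LYP-D3(BJ)/def2-SVP raises the barrier, counted from the separated molecules, by 3.7 kcal/mol.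

Then comes the remaining level. For it, in electronic energy in the gas phase, the change from B3LYP-D3(BJ)/def2-SVP to M06-2X/6-311+G(d,p)//B3LYP-D3(BJ)/def2-SVP raises the barrier, counted from the separated molecules, by 2.4 kcal/mol.

Now the barriers themselves, in the same order of levels. The geometry's own level yields a 20.1 kcal/mol barrier in electronic energy above the separated molecules at B3LYP-D3(BJ)/def2-SVP in the gas phase.

The second value of the series is a 23.8 kcal/mol barrier in electronic energy above the separated molecules at B3LYP-D3(BJ)/def2-TZVP//B3LYP-D3(BJ)/def2-SVP in the gas phase.

The third value is a 22.5 kcal/mol barrier in electronic energy above the separated molecules at M06-2X/6-311+G(d,p)//B3LYP-D3(BJ)/def2-SVP in the gas phase.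

What of the energy between the two sides of the step? The calculation finds a -7.5 kcal/mol reaction energy in electronic energy between the separate, relaxed molecules of the two sides at B3LYP-D3(BJ)/def2-SVP in the gas phase.

With the other basis set comes a -1.5 kcal/mol reaction energy in electronic energy between the separate, relaxed molecules of the two sides at B3LYP-D3(BJ)/def2-TZVP//B3LYP-D3(BJ)/def2-SVP in the gas phase.

The remaining level has a -10.8 kcal/mol reaction energy in electronic energy between the separate, relaxed molecules of the two sides at M06-2X/6-311+G(d,p)//B3LYP-D3(BJ)/def2-SVP in the gas phase.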